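`COC(OC)/[CH:5]=[CH:4]\[CH:8]=[CH:9]/[CH:7]=[C:1]=O`

The two reacting atoms sit at opposite ends of an open chain. C1 is the central carbon of a ketene: it carries a double bond to oxygen and a double bond to C7, and it bears no hydrogen. C5, at the other end, is an alkene carbon with one hydrogen, and its neighbour outside the chain-end double bond is the carbon that carries two methoxy groups. Between the two ends lie C7, C9, C8 and C4, each with one hydrogen. As drawn, the chain holds three carbon-carbon double bonds, C1-C7, C9-C8 and C4-C5, joined by the single bonds C7-C9 and C8-C4. The reaction as drawn is `COC(OC)/[CH:5]=[CH:4]\[CH:8]=[CH:9]/[CH:7]=[C:1]=O>>COC(OC)[C@@H:5]1[CH:4]=[CH:8][CH:9]=[CH:7][C:1]1=O`. As drawn, from left to right, this step is a six-electron ring closure of a dienylketene to a cyclohexa-2,4-dienone.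

One new bond is drawn: C1-C5 forms. The drawn product holds a six-membered ring, with the carbonyl group in the ring and, on the ring carbon next to it, the dimethoxymethyl group. Going round the new ring, the atoms run C1, C7, C9, C8, C4, C5 and back to C1. The rest of the chain is redrawn: C4-C5 drops to a single bond, C8-C4 rises to a double bond, C9-C8 drops to a single bond, C7-C9 rises to a double bond, and C1-C7 drops to a single bond. The carbon-oxygen double bond at C1 is drawn on both sides, no hydrogen moves, and the carbon that carries the methoxy groups keeps its substituents.

The path can now be followed from the ketene end. Energies are given in electronic energy at B3LYP-D3(BJ)/def2-SVP in the gas phase, unless something else is named, and a barrier is counted from the minimum at the reactant end of the path. The bond orders are of Wiberg's kind, in the IAO basis. The path runs in one stage. The atoms to look at are C1 and C5, the pair that the new bond joins. 5% into the stretch of the path in which the bonds change, the electronic energy at B3LYP-D3(BJ)/def2-SVP in the gas phase stands at 7.7 kcal/mol above the minimum at the reactant end of the path; C1-C5 is 2.58 Å long (bond order 0.07).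

Where does the transition state lie? The transition state lies at 39% of the stretch of the path in which the bonds change. How high does it stand? The calculation finds a barrier of 13.2 kcal/mol in electronic energy above the minimum at the reactant end of the path at B3LYP-D3(BJ)/def2-SVP in the gas phase. The same structure carries a barrier of 17.0 kcal/mol in electronic energy above the minimum at the reactant end of the path at ωB97M-V/def2-TZVP//B3LYP-D3(BJ)/def2-SVP in the gas phase. How far has the bond change come there? Judged by how far the bond change has come at the transition state, 29% (under 40% early, over 60% late), the transition state is early; the per cent of the stretch says where it lies on the way, which is another measure.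

C1 and C5 are again the atoms to read. 52% into the stretch of the path in which the bonds change, the electronic energy at B3LYP-D3(BJ)/def2-SVP in the gas phase stands at 10.5 kcal/mol above the minimum at the reactant end of the path; C1-C5 is 2.10 Å long (bond order 0.48). The point at 52% of that stretch is not the path's end: its energy stands 39.4 kcal/mol above the minimum at the product end of the path. The step has a reaction energy in electronic energy between the minima at the two ends of the path at B3LYP-D3(BJ)/def2-SVP in the gas phase that comes to -28.9 kcal/mol.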